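The bonds of this step change in a ring of six reacting atoms at the saddle point of `[H]/[N:5]=[CH:7]\N.C[CH2:3][CH:9](C)[NH2:8]>>[H]/[N:8]=[CH:9]\C.C[CH2:3][CH:7](N)[NH2:5]`. In this step a carbon-carbon bond forms, a hydrogen-nitrogen bond forms, a carbon-carbon bond breaks, a hydrogen-nitrogen bond breaks, a carbon-nitrogen single bond becomes a double bond and a carbon-nitrogen double bond becomes a single bond; the steps of its class, steps that start from two molecules, taken from a public data set and computed anew, all share this pattern of bonds between the same elements. The sorting looks at the changing bonds and at which of them share an atom, at nothing beyond in the molecules; the members hold up to 10 non-hydrogen atoms.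

One molecule is formamidine. Its C7 carries one hydrogen and an amino group and is doubly bonded to N5, which carries one hydrogen. The other molecule is sec-butylamine. Its C9 carries one hydrogen, a methyl group and the amino nitrogen N8, and it is joined to C3, a methylene carbon that carries the remaining methyl group. N8 carries two hydrogens, and H8 is one of them. Among the carbon atoms, C3-C9 breaks and C7-C3 forms. Among the nitrogen atoms, H8-N8 breaks and N5-H8 forms. C9-N8 rises to a double bond, and C7-N5 drops to a single bond. One product is ethanimine, in which N8 bears one hydrogen and C9 bears one hydrogen and a methyl group. The other is a geminal diamine: its C7 bears one hydrogen, two amino groups and the ethyl group bound through C3, and the former H8 now stands on N5.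

In this class two molecules meet at the saddle point; level, geometries and harmonic frequencies: B3LYP-D3(BJ)/def2-SVP, gas phase; both barriers count from the separated molecules. Vibrations keep half a quantum each even at absolute zero: the zero-point energy; its change on the way to the saddle point goes into the barrier. The electronic barrier of this step, 63.6 kcal/mol, becomes 61.2 kcal/mol with zero-point energy: the correction amounts to -2.4 kcal/mol. Four in five of 91 counted steps of the class show a correction from -3.0 kcal/mol to -0.1 kcal/mol, median -1.6 kcal/mol; this step's correction lies inside that range. With only the electronic barrier of a further step in hand: take off 1.6 kcal/mol, keep 1.5 kcal/mol as margin; at least four of five counted steps lay inside. Here: 63.6 kcal/mol less 1.6 kcal/mol leaves 62.0 kcal/mol, against 61.2 kcal/mol computed: 0.8 kcal/mol apart, inside the margin. With the geometries unchanged, a better level, ωB97M-V/def2-TZVP, gives this step an electronic barrier of 75.4 kcal/mol.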